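Let us start at the board with the structure on the left. The ring in `O=[C:2]1[CH2:1][C@H:9](c2ccc(Br)cc2)[O:7]1` has four members: C2 is a carbonyl carbon, C1 is a methylene, C9 carries a hydrogen and the bromophenyl group, and O7 links C9 to C2. The bromophenyl group stands on C9, and C9 is bonded to O7. On the right we write `O=[C:2]=[O:7]` and `[CH2:1]=[CH:9]c1ccc(Br)cc1`, two separate molecules. C1-C2 breaks. C9-O7 breaks. C1-C9 rises to a double bond, and O7-C2 rises to a double bond.

We have one saddle point for this step. It and the minima on both sides are optimised at B3LYP-D3(BJ)/def2-SVP, and PBE0-D3(BJ)/def2-SVP and PBE0-D3(BJ)/def2-TZVP are single points on those geometries. How high is the barrier at each of these levels? How far does the number differ from one level to the next? And what does the reaction energy come to at each?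

What follows is electronic energy at B3LYP-D3(BJ)/def2-SVP in the gas phase wherever nothing else is named, with each barrier counted from the reactant at its lowest located minimum. We begin with the single point that keeps the basis set of the geometry. In electronic energy in the gas phase, the change from B3LYP-D3(BJ)/def2-SVP to PBE0-D3(BJ)/def2-SVP//B3LYP-D3(BJ)/def2-SVP raises the barrier, counted from the reactant at its lowest located minimum, by 5.7 kcal/mol. Now we keep that second functional, change the basis set, and count once more from the geometry's own level. In electronic energy in the gas phase, the change from B3LYP-D3(BJ)/def2-SVP to PBE0-D3(BJ)/def2-TZVP//B3LYP-D3(BJ)/def2-SVP raises the barrier, counted from the reactant at its lowest located minimum, by 2.6 kcal/mol.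

With both shifts on the board, we turn to the barriers themselves, in the same order of levels. For the geometry's own level, the calculation arrives at a barrier of 32.0 kcal/mol in electronic energy above the reactant at its lowest located minimum at B3LYP-D3(BJ)/def2-SVP in the gas phase. Beside it we write a barrier of 37.7 kcal/mol in electronic energy above the reactant at its lowest located minimum at PBE0-D3(BJ)/def2-SVP//B3LYP-D3(BJ)/def2-SVP in the gas phase. The third entry in our column is a barrier of 34.6 kcal/mol in electronic energy above the reactant at its lowest located minimum at PBE0-D3(BJ)/def2-TZVP//B3LYP-D3(BJ)/def2-SVP in the gas phase.

Now we leave the saddle point and set the two product molecules against the ring compound, again level by level. Our new column opens with a reaction energy in electronic energy between the separate, relaxed molecules of the two sides at B3LYP-D3(BJ)/def2-SVP in the gas phase that comes to -11.7 kcal/mol. Under it goes a reaction energy in electronic energy between the separate, relaxed molecules of the two sides at PBE0-D3(BJ)/def2-SVP//B3LYP-D3(BJ)/def2-SVP in the gas phase that comes to -4.6 kcal/mol. The column closes with a reaction energy in electronic energy between the separate, relaxed molecules of the two sides at PBE0-D3(BJ)/def2-TZVP//B3LYP-D3(BJ)/def2-SVP in the gas phase that comes to -8.2 kcal/mol.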